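`F[B-:8](F)([CH2:3][CH:1]=[CH2:2])[N+:6](C1CCC1)=[CH2:7]`

Let us begin with what the drawing gives us. Boron B8 carries two fluorines, the allyl chain through its methylene C3, and the nitrogen N6. N6 carries a cyclobutyl group and stands double-bonded to the methylene C7, and it bears the positive formal charge while B8 bears the negative one. At the far end of the allyl chain sits the methylene C2, double-bonded to C1.

On the board we write `F[B-:8](F)([CH2:3][CH:1]=[CH2:2])[N+:6](C1CCC1)=[CH2:7]>>F[B:8](F)[N:6](C1CCC1)[CH2:7][CH2:2][CH:1]=[CH2:3]`. The step drawn here, read from left to right, is a transfer of the allyl group from boron to the imine carbon within the adduct of an allylborane with an imine, over a ring of six, giving an aminoborane.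

Reading across the arrow, C2-C7 forms and C3-B8 breaks. C1-C3 rises to a double bond, while C2-C1 and N6-C7 each drop to a single bond. The reacting atoms make a ring of six, and the calculation finds a boat at the saddle point.

How high is the barrier of this step? And which number do we mean when we say "the barrier"?

We fix our convention: the level is ωB97M-V/def2-TZVP//B3LYP-D3(BJ)/def2-SVP in the gas phase, the energies are given in electronic energy and a barrier is counted from the reactant at its lowest located minimum, unless something else is named. For the bare electronic energy, we write down a barrier that comes to 18.3 kcal/mol in electronic energy above the reactant at its lowest located minimum at ωB97M-V/def2-TZVP//B3LYP-D3(BJ)/def2-SVP in the gas phase. Next we bring in the zero-point energy, and the board carries a barrier that comes to 18.4 kcal/mol in electronic energy with zero-point energy above the reactant at its lowest located minimum at ωB97M-V/def2-TZVP//B3LYP-D3(BJ)/def2-SVP in the gas phase. Enthalpy gives a barrier that comes to 17.7 kcal/mol in enthalpy above the reactant at its lowest located minimum at ωB97M-V/def2-TZVP//B3LYP-D3(BJ)/def2-SVP in the gas phase.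

The free energy of activation is the Gibbs energy difference between the saddle point and the reactant, the quantity that enters the rate constant of transition state theory.

For this step the calculation has a barrier that comes to 19.8 kcal/mol in free energy (harmonic, 1 atm) above the reactant at its lowest located minimum at ωB97M-V/def2-TZVP//B3LYP-D3(BJ)/def2-SVP in the gas phase. Treating the low modes after Grimme, we arrive at a barrier that comes to 19.4 kcal/mol in free energy (low modes after Grimme, 1 atm) above the reactant at its lowest located minimum at ωB97M-V/def2-TZVP//B3LYP-D3(BJ)/def2-SVP in the gas phase. Now we turn to the standard state, and the harmonic treatment gives a barrier that comes to 19.8 kcal/mol in free energy (harmonic, 1 M) above the reactant at its lowest located minimum at ωB97M-V/def2-TZVP//B3LYP-D3(BJ)/def2-SVP in the gas phase. With the low modes after Grimme, that standard state gives a barrier that comes to 19.4 kcal/mol in free energy (low modes after Grimme, 1 M) above the reactant at its lowest located minimum at ωB97M-V/def2-TZVP//B3LYP-D3(BJ)/def2-SVP in the gas phase.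

From where do we count? Each of these numbers starts from the reactant at its lowest located minimum. The path has a starting point of its own, the minimum at its reactant end, and from there we find a barrier that comes to 16.5 kcal/mol in electronic energy above the minimum at the reactant end of the path at ωB97M-V/def2-TZVP//B3LYP-D3(BJ)/def2-SVP in the gas phase.

Where does the step lead? The step has a -24.2 kcal/mol reaction energy in electronic energy between the minima at the two ends of the path at ωB97M-V/def2-TZVP//B3LYP-D3(BJ)/def2-SVP in the gas phase. It also has a -23.9 kcal/mol reaction energy in electronic energy between the minima at the two ends of the path at B3LYP-D3(BJ)/def2-SVP in the gas phase.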